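`FC(F)[C:7]#[N+:8][S-:1].CC[C:6](C=O)=[CH2:5]`

A difluoromethyl group on C7, and an ethyl group and a formyl group on C6, are what stand next to the reacting atoms in `FC(F)[C:7]#[N+:8][S-:1].CC[C:6](C=O)=[CH2:5]>>CC[C@:6]1(C=O)[C:7](C(F)F)=[N:8][S:1][CH2:5]1`. On the left-hand side, one reactant is a chain of three atoms, C7, N8 and S1: C7 is triply bonded to N8, N8 bears a formal positive charge, and S1, at the other end, bears a formal negative charge. The chain has one substituent, the difluoromethyl group, and it stands on the carbon end. The other reactant carries a carbon-carbon double bond, C6-C5, whose two ends differ: C5 is an unsubstituted methylene end, whereas C6 bears the ethyl group and the formyl group. The formyl carbon is attached directly to C6, so it lies one bond from a reacting atom and carries no label itself.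

Which end meets which? The right-hand side answers that as drawn: the carbon end of the chain, C7, is joined to the substituted carbon C6, and the sulfur end, S1, to the methylene end C5. The two ends of the chain thus add across the double bond, and the product is a five-membered ring of C6, C7, N8, S1 and C5. Two bonds form in this one step, C7-C6 and S1-C5. The formal charges of the reactant are gone from the product: N8 keeps a double bond to C7, and S1 has single bonds to N8 and C5. C6, doubly bonded on the left, ends as a ring carbon with four different neighbours: the ethyl group, the formyl group, C7 and C5. The product is drawn with one configuration at that centre. The equation fixes where the two new bonds end; it leaves open how far each has formed at the saddle point. How high does the saddle point of this step lie?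

No structure was relaxed in a solvent: each number there rests on single points at the gas-phase geometries and is set against the gas phase; energies are electronic, at B3LYP-D3(BJ)/def2-SVP, the barrier counted from the complex of the two partners; 0.5 kcal/mol or less counts as about the same. For the step as drawn, the calculation finds a barrier of 9.1 kcal/mol in the gas phase. In acetonitrile the conductor-like model lowers the barrier by 0.2 kcal/mol and SMD raises it by 0.2 kcal/mol: both count as about the same as in the gas phase. In toluene the conductor-like model lowers the barrier by 0.1 kcal/mol and SMD raises it by 0.4 kcal/mol: both count as about the same as in the gas phase. In the conductor-like model the barrier comes out about the same in acetonitrile and in toluene: 0.1 kcal/mol apart. The charges are IAO charges. The labelled atoms are the chain atoms C7, N8 and S1 and the two carbons C6 and C5, and at them C7-C6 and S1-C5 form, C7-N8 drops to a double bond and C6-C5 drops to a single bond. Signs aside, the labelled atoms bear 0.21 e more charge at the transition state than at the reactant end of the path. Of every 100 steps computed alike whose labelled atoms bear over 0.10 e more charge, signs aside, at the transition state, acetonitrile in the conductor-like model lowers the barrier in 64, leaves it about the same in 20 and raises it in 16: this step is one of the 20 with about the same barrier; in SMD acetonitrile leaves this step's barrier about the same.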